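Question: `C=C[S:9]C.C[C:8](=[O:2])[O:6][OH:1]>>C=C[S@:9](C)=[O:1].C[C:8]([OH:2])=[O:6]` In the transfer of an oxygen atom from the peracid to the sulfur of the vinyl sulfide, is it the peroxide oxygen bonded to the carbonyl carbon whose charge turns most negative on the way to the transition state?

Answer. Methyl vinyl sulfide `C=C[S:9]C` meets peracetic acid `C[C:8](=[O:2])[O:6][OH:1]`; the drawn products are the sulfoxide `C=C[S@:9](C)=[O:1]` and acetic acid `C[C:8]([OH:2])=[O:6]`. S9-O1 and H1-O2 form; O1-H1 and O1-O6 break. In the calculation, where the path begins and where it ends, the molecules lie side by side in one complex.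

The IAO charges on the named atoms, at B3LYP-D3(BJ)/def2-SVP, in e, each at the reactant end of the path, at the transition state and at the product end: S9 0.19, 0.54, 1.06; O1 -0.33, -0.48, -0.83; H1 0.35, 0.34, 0.34; O6 -0.16, -0.37, -0.52; C8 0.52, 0.52, 0.54; O2 -0.45, -0.52, -0.48.

O6 is the peroxide oxygen that joins the acetyl carbon C8 to the hydroxyl oxygen, and on the way to the transition state O6 has become more negative by 0.21 e: the largest such shift among the named atoms. S9 is the sulfur that sits between the vinyl group and the methyl group, and on the way to the transition state S9 has become more positive by 0.35 e: the largest such shift among the named atoms.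

Once more in the order reactant end of the path, transition state, product end, the bonds that change have these Wiberg orders (IAO basis, at B3LYP-D3(BJ)/def2-SVP): S9-O1 0.01, 0.48, 1.11; H1-O2 0.06, 0.16, 0.67; O1-H1 0.78, 0.70, 0.19; O1-O6 0.97, 0.45, 0.00; O6-C8 1.09, 1.35, 1.68; C8-O2 1.76, 1.56, 1.20.

O1-O6 is the peroxide link of the peracid and O1-H1 is its hydroxyl bond; of the bonds that form or break, O1-O6, which breaks, has come furthest at the transition state, 54% of its change in bond order, and O1-H1, which breaks, least, 13%. S9-O1 and O1-O6 make up 49% and 47% of the stretching of the four forming and breaking bonds in the transition state's imaginary mode (337i cm-1): the largest shares. Added up over the changing bonds that end at one atom, the Wiberg orders at the reactant end of the path, at the transition state and at the product end come to: O6 (O1-O6 and O6-C8): 2.06, 1.80, 1.68, at the transition state neither lowest nor highest by as much as 0.10.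

For the oxygen transfer to the sulfur atom the computed path has a barrier of 18.5 kcal/mol in electronic energy above the separated molecules at ωB97M-V/def2-TZVP//B3LYP-D3(BJ)/def2-SVP in the gas phase.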